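`CC1=C(/C=C(/CC[C:2](C)=[O:1])C(C)C)C(=O)CC1.[FeH2:4]<-1<-2(<-[P:9](C(C)C)(C(C)C)CC[NH:5]1CC[P:8]2(C(C)C)C(C)C)<-[C-]#[O+]`

Bonds to H4a are the subject of this case, and the step is drawn here with its atom labels: `CC1=C(/C=C(/CC[C:2](C)=[O:1])C(C)C)C(=O)CC1.[FeH2:4]<-1<-2(<-[P:9](C(C)C)(C(C)C)CC[NH:5]1CC[P:8]2(C(C)C)C(C)C)<-[C-]#[O+]>>CC1=C(/C=C(/CC[C@@H:2](C)[O-:1])C(C)C)C(=O)CC1.[FeH+:4]<-1<-2(<-[P:9](C(C)C)(C(C)C)CC[NH:5]1CC[P:8]2(C(C)C)C(C)C)<-[C-]#[O+]`. In the drawing C2-H4a forms while Fe4-H4a breaks. What happens here is a hydride transfer from iron to a carbonyl carbon, which gives an ion pair. In the starting complex Fe4 carries carbon monoxide and an amine pincer with two diisopropylphosphino arms. A neural network potential named OrbMol v2 provided the energies and structures.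

Beside those ligands, Fe4 holds H4a and H4b as hydrides, and the pincer is attached through N5, P8 and P9. N5 carries H5. The organic partner has a methyl ketone at C2, with O1 on that carbon. A methylene chain joins C2 to an alkene bearing an isopropyl group, and this alkene leads on to a cyclopentenone ring with a methyl substituent. The ring ketone carries no labels and stays as drawn. In the final drawing, C2 is a defined stereocentre bearing methyl, the former H4a, O1 and the chain. O1 carries a negative charge and Fe4 a positive one, while H4b remains on Fe4 and H5 on N5.

The drawing leaves several matters open. Are the partners apart before the hydrogen moves? At the start the two molecules lie together as one complex. What spin state does the complex hold? The complex was taken as a singlet throughout. Does H4a leave the metal entirely? It is not drawn, but at the end H4a is still held by Fe4 as well. What becomes of the negative charge on O1? The step ends at an ion pair, in which O1 is held by H5 on N5. Where does this transfer sit in the catalytic sequence? This is a single step of the cycle, from a complex treated as formed.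

How far along is the transfer at each stage? No bond lengths are given for the start and the end, as too few were checked. The atoms in motion come first. C2-H4a comes to 1.62 Å in the transition structure, and Fe4-H4a comes to 1.69 Å at the saddle. O1···H5 is 1.68 Å at the saddle point, and at the saddle point N5-H5 is 1.04 Å. O1-C2 is 1.26 Å at the transition state. The remaining ligand atoms on iron follow. Fe4-H4b measures 1.53 Å in the transition structure, and Fe4-N5 measures 2.06 Å at the saddle point. Fe4-P8 is 2.21 Å at the saddle point, and Fe4-P9 is 2.21 Å at the saddle.

OrbMol v2 aims to copy ωB97M-V/def2-TZVPD, and a small network trained at that level on similar steps corrected its electronic energies. Electronic energies contain no zero-point energy, and a hydrogen moves in this step. The zero is the first minimum, with gas-phase electronic energy. The hydride transfer takes a climb of 8.1 kcal/mol to the saddle point. Only one starting conformer and arrangement of the partners was followed. Counted from the start, the final form is 4.5 kcal/mol higher.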